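The forecaster could see the drawn structures, the list of bonds that change, and the method to be used. It saw no energy, no distance and no bond order from the calculation itself.

The starting material `C[C@H:3]1[O:7][CH2:4][C:8]1=[O:1]` is a four-membered ring. Going round it, C3 carries the methyl group, then comes the ring oxygen O7, then the methylene carbon C4, then the carbonyl carbon C8, which is joined back to C3 and holds O1 outside the ring. The labelled reaction is `C[C@H:3]1[O:7][CH2:4][C:8]1=[O:1]>>C[C@@H:3]1[O+:1]=[C-:8]1.[O:7]=[CH2:4]`. Two ring bonds go: C3-O7 breaks and C4-C8 breaks. That sets C4 and O7 free as `C=O`. The carbonyl oxygen meanwhile reaches over to the methyl-bearing carbon, so that C3-O1 forms and a three-membered ring of C3, O1 and C8 closes. As drawn, this product `C[C@H:3]1[C-:8]=[O+:1]1` has a positive formal charge on O1 and a negative one on C8.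

The forecaster reasoned that nothing in the starting material could stabilise such a charged small ring. It thought the methyl group would give only weak help, and that the aldehyde set free would pay back little. The forecaster concluded that the step should cost much energy, and that the barrier would have to lie above that cost. From the same argument it expected a transition state that looks like the products. The forecaster pictured both ring bonds stretched a long way there, and it expected the new bond to be on its way but still open. For the distances, the forecaster argued that O1 and C3 start well apart across the ring corner, and that the carbonyl group would have to bend hard while the ring opens. It guessed the two lengths on these grounds.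

Now to the saddle point itself. The reacting atoms form a ring of five there, and the calculation gives C3-O1 at 1.91 Å and C4-C8 at 2.25 Å and C3-O7 at 2.23 Å at the transition state. For scale, the calculated path has C3-O7 measuring 1.45 Å at the reactant end of the path and C4-C8 measuring 1.53 Å. The closing bond ends with C3-O1 measuring 1.48 Å at the product end of the path.

How far has each bond gone? A word on terms: by bond order is meant the Wiberg bond order in the IAO basis, by charge the IAO charge, at B3LYP-D3(BJ)/def2-SVP. By the calculation, C3-O7 has covered 81% of the way to its product bond order at the transition state, and C3-O1 has covered 55% of the way to its product bond order. On these two bonds at C3, C3-O7 is further along than C3-O1 at the transition state. For the carbon-carbon bond of the ring the calculation finds that C4-C8 has covered 69% of the way to its product bond order at the transition state. Over all of them, on average the three forming and breaking bonds stand at 68% of their change in bond order. The calculated path also shows that along the path the bonds change in one stage.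

What does the step cost? The convention comes before the figures: energies are given in electronic energy at ωB97M-V/def2-TZVP//B3LYP-D3(BJ)/def2-SVP in the gas phase, unless something else is named, and a barrier is counted from the minimum at the reactant end of the path. From end to end the calculation gives a reaction energy of 68.1 kcal/mol in electronic energy between the minima at the two ends of the path at ωB97M-V/def2-TZVP//B3LYP-D3(BJ)/def2-SVP in the gas phase. For the climb, the calculation finds that the same saddle point gives a barrier in electronic energy above the minimum at the reactant end of the path in the gas phase of 85.8 kcal/mol at B3LYP-D3(BJ)/def2-SVP, 90.7 kcal/mol at M06-2X/def2-TZVP and 87.5 kcal/mol at ωB97M-V/def2-TZVP.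

That leaves the four guesses, taken one at a time. On the look of the saddle point: the blind forecast that the transition state would be late holds: this is a late transition state. On the closing bond: the blind forecast of 1.90 Å for C3-O1 at the transition state came out 0.01 Å too short, which counts as a hit. On the ring bond to O7: the forecast of 2.10 Å for C3-O7 came out 0.13 Å too short, which counts as a hit. On the height of the climb: the blind forecast of 70.0 kcal/mol for the barrier in electronic energy above the minimum at the reactant end of the path at ωB97M-V/def2-TZVP//B3LYP-D3(BJ)/def2-SVP in the gas phase came out 17.5 kcal/mol too low.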